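Let us put both reactants on the board and read what sits where. The methyl member is `[H]/N=[C:4](/C)[N:5](C)[C:2](N)=[CH2:6]`, the amino member is `[H]/N=[C:4](/C)[N:5](N)[C:2](N)=[CH2:6]`. In each, N5 is bonded to C4 of the imine carbon unit, which also carries a methyl group, and to C2, which carries an amino group and the double bond to the methylene carbon C6. The third group on N5 is what varies: a methyl group in one case, an amino group in the other. That group sits directly on an atom that gives up a bond.

What must happen we read from the products, `[H]/N=[C:4](/C)[CH2:6]/[C:2](N)=[N:5]/C` and `[H]/N=[C:4](/C)[CH2:6]/[C:2](N)=[N:5]/N`. A new bond C4-C6 forms. The bond N5-C4 breaks. The bond N5-C2 rises to a double bond, and C2-C6 drops to a single bond. The four reacting atoms C4, N5, C2 and C6 make up a ring of four at the transition state.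

What would one say from the structures alone? The forecaster reasoned that the methyl group makes N5 a slightly better donor into its neighbours, and that this should stabilise the reactant and keep the breaking bond strong. The forecaster argued that an amino group on N5 puts two nitrogen lone pairs side by side, and that their repulsion should raise the reactant and weaken the bond to C4. It reasoned further that the amino lone pair could feed into the carbon-nitrogen double bond developing at N5, a help that a methyl group would lack. The forecaster judged that the difference should stay moderate, since the substituent would act only through the nitrogen.

Now we need energies, and a convention for them: barriers are counted from the reactant as the data set optimised it on its own; unless something else is named they are given in electronic energy, in the gas phase, at B3LYP-D3/TZVP. The energies are the RGD1 data set's own, at B3LYP-D3/TZVP; the set assigned each saddle point to its reaction with a trained classifier and reports no path followed from any of them at a DFT level; bond orders and charges are ours, at B3LYP-D3(BJ)/def2-SVP on the data set's geometries. On which member has which barrier: the blind forecast that the amino member would have the lower barrier holds: the barrier in electronic energy at B3LYP-D3/TZVP in the gas phase (above the reactant as the data set optimised it on its own) for the methyl member, 44.5 kcal/mol, is higher than that for the amino member, 41.5 kcal/mol. For the step from one member to its neighbour the calculation gives this much: the barrier in electronic energy at B3LYP-D3/TZVP in the gas phase (above the reactant as the data set optimised it on its own) of the amino member lies 3.0 kcal/mol below that of the methyl member.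

Next we look at each saddle point, and a word on terms comes before that: by bond order is meant the Wiberg bond order in the IAO basis, at B3LYP-D3(BJ)/def2-SVP on the data set's geometries. The varied group stands on N5. The bond to ask about at once is the breaking one, and here the calculation finds that the share of its change in bond order that N5-C4 has made at the transition state of the methyl member, 36%, and the share of its change in bond order that C4-N5 has made at the transition state of the amino member, 33%, are about the same. For the forming bond, the share of its change in bond order that C4-C6 has made at the transition state of the methyl member, 55%, and the share of its change in bond order that C6-C4 has made at the transition state of the amino member, 55%, are about the same. Within each picture we compare the two bonds: C4-C6 is further along than N5-C4 at the transition state of the methyl member, and at the transition state of the amino member, C6-C4 is further along than C4-N5. On how evenly the bonds change, the synchronicity at the transition state of the methyl member, 0.79, and that at the transition state of the amino member, 0.75, are about the same. On the position of the saddle point between the two sides, the transition state is central in both members. For the two product sides the calculation says that the reaction energy in electronic energy at B3LYP-D3/TZVP in the gas phase (between the molecules of the two sides, each as the data set optimised it on its own) for the amino member, -15.6 kcal/mol, is lower than that for the methyl member, -8.5 kcal/mol. That leaves the size of the gap: the blind forecast of 3.0 kcal/mol for the gap by which the amino member would lie below the other, both barriers taken in electronic energy at B3LYP-D3/TZVP in the gas phase (above the reactant as the data set optimised it on its own), came out exactly right, which counts as a hit.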